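`O=[S:3]1(=O)[CH2:4][CH:2]=[CH:6][C@@H:8]1C1CCC1>>O=[S:3]=O.C1CC(/[CH:8]=[CH:6]\[CH:2]=[CH2:4])C1`

`O=[S:3]1(=O)[CH2:4][CH:2]=[CH:6][C@@H:8]1c1cccc(F)c1>>O=[S:3]=O.Fc1cccc(/[CH:8]=[CH:6]\[CH:2]=[CH2:4])c1`

One class holds both reactions shown: taken from left to right as drawn, either one is a cheletropic loss of sulfur dioxide from a 3-sulfolene to a diene.

The cyclobutyl member and the 3-fluorophenyl member share one reacting core. On the left-hand side of each stands a single molecule, with a five-membered ring of S3, C4, C2, C6 and C8, in which S3 carries two oxygen atoms and a double bond joins C2 and C6. On the right-hand side of each stand two molecules: sulfur dioxide, which holds S3, and an open chain of the four carbons C4, C2, C6 and C8. The C4-S3 and C8-S3 bonds are gone from the right-hand side, and the ring is gone with them. C4-C2 rises to a double bond, C6-C8 rises to a double bond, and C2-C6 drops to a single bond. The one group that is changed stands on C8: a cyclobutyl ring in the cyclobutyl member, a 3-fluorophenyl ring in the 3-fluorophenyl member. On the left-hand side, C8 is a ring atom bonded to S3, C6, the group and one hydrogen. On the right-hand side, C8 is an end of the chain, double-bonded to C6 and bearing the group. The group therefore sits directly on an atom whose bonds change, on both sides. The fluorine stands on the phenyl ring, meta to the ring carbon bonded to C8.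

The structures of reactants and products were optimised once, in the gas phase, and both media use them; reaction energies are ranked with their signs, the more negative being the lower, and not ranked at 1.0 kcal/mol or less apart; the four reaction energies are electronic energies, computed at B3LYP-D3(BJ)/def2-SVP; both reaction energies are defined alike: the difference between the separate, relaxed molecules of the two sides, with the left-hand side subtracted. The reaction energies in the gas phase are 9.5 kcal/mol (the cyclobutyl member) and 6.3 kcal/mol (the 3-fluorophenyl member); the difference comes to 3.2 kcal/mol, and the lower value belongs to the 3-fluorophenyl member. The cyclobutyl member's reaction energy in a conductor-like polarizable continuum model of acetonitrile amounts to 12.6 kcal/mol, the 3-fluorophenyl member's to 9.7 kcal/mol, so that the 3-fluorophenyl member lies 2.9 kcal/mol lower. The difference, the 3-fluorophenyl member's reaction energy less the cyclobutyl member's, is itself a reaction energy: that of a formal exchange, the 3-fluorophenyl member's reaction run forwards and the cyclobutyl member's run backwards. From the gas phase to the conductor-like model of acetonitrile, +3.1 kcal/mol is the shift of the cyclobutyl member's reaction energy and +3.4 kcal/mol that of the 3-fluorophenyl member's: the difference goes from -3.2 kcal/mol to -2.9 kcal/mol, a change of 0.3 kcal/mol. In this class, where 365 pairs of 285 reactions are counted, the median shift of a reaction energy is 3.2 kcal/mol in size, the median change of a difference 0.5 kcal/mol; eight in ten differences change by 0.9 kcal/mol or less; of 269 pairs with a lower member in the gas phase, that member is still the lower in the conductor-like model of acetonitrile in 258, the other one in none, and the call is too close in 11; that count includes this pair. Given a further pair from this class, carry the difference in the gas phase over unchanged; eight times out of ten the difference in the conductor-like model of acetonitrile lies within 0.9 kcal/mol of that; the ranking is kept in 258 of 269 ranked pairs; one reaction energy alone shifts by 3.2 kcal/mol in the median, at least double the 0.5 kcal/mol of a difference; agreement between the two settings is counted; the accuracy of the continuum model is a separate matter. In this pair the difference changes by 0.3 kcal/mol, within the rule's 0.9 kcal/mol; the ranking is the same both times: the 3-fluorophenyl member lies lower in the gas phase and in the conductor-like model of acetonitrile.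

How often such an estimate holds was counted on some computed cases of the class; for further cases it may hold less often.

The gas-phase reaction energies are better taken from ωB97M-V/def2-TZVP, which on the same geometries gives +18.5 kcal/mol for the cyclobutyl member and +15.9 kcal/mol for the 3-fluorophenyl member.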